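`Br[C:3]([CH:7]=[CH2:2])=[CH2:8].O=C1CC[CH:4]=[C:5]1Br`

Notes to self, same saddle point at several levels. Start with the ring in which the bonds change: at the saddle point the reacting atoms C2, C7, C3, C8, C4 and C5 form a ring of six atoms, and the shape is exo. The diene `Br[C:3]([CH:7]=[CH2:2])=[CH2:8]` brings C2, C7, C3 and C8, with bromine on C3. The bromo enone `O=C1CC[CH:4]=[C:5]1Br` brings C4 and C5, with bromine on C5, the carbon next to the carbonyl group. The product is `O=C1CC[C@@H:4]2[CH2:8][C:3](Br)=[CH:7][CH2:2][C@:5]12Br`.

Reading the drawn structures: C2-C5 forms and C8-C4 forms, two new bonds between the two molecules. C2-C7 drops to a single bond, C3-C8 drops to a single bond, and C5-C4 drops to a single bond. C7-C3 rises to a double bond. In the product C5 carries bromine, the carbonyl carbon, C2 and C4, so it has four non-hydrogen neighbours; C4 keeps one hydrogen.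

Bookkeeping on geometries: the saddle point and the minima on both sides were optimised once, and every other level below is a single point on those structures. Convention for everything that comes next: the level is B3LYP-D3(BJ)/def2-SVP in the gas phase and the energies are given in electronic energy, unless something else is named; a barrier is counted from the separated molecules.

How high is the climb from the two separate molecules at the geometry's own level? The answer is a barrier of 14.3 kcal/mol in electronic energy above the separated molecules at B3LYP-D3(BJ)/def2-SVP in the gas phase. Going with it is a reaction energy in electronic energy between the separate, relaxed molecules of the two sides at B3LYP-D3(BJ)/def2-SVP in the gas phase that comes to -45.2 kcal/mol.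

What do the other levels give on the same structures? I take the levels with the same functional name before the rest. Leaving the dispersion term out and using the Pople-type basis set, I get a barrier of 26.0 kcal/mol in electronic energy above the separated molecules at B3LYP/6-31G(d)//B3LYP-D3(BJ)/def2-SVP in the gas phase. Against the home number, going from B3LYP-D3(BJ)/def2-SVP to B3LYP/6-31G(d)//B3LYP-D3(BJ)/def2-SVP, in electronic energy in the gas phase, raises the barrier, counted from the separated molecules, by 11.7 kcal/mol. This level also has a reaction energy in electronic energy between the separate, relaxed molecules of the two sides at B3LYP/6-31G(d)//B3LYP-D3(BJ)/def2-SVP in the gas phase that comes to -33.9 kcal/mol.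

Next, the home functional with the triple-zeta basis set, where the single points yield a barrier of 18.2 kcal/mol in electronic energy above the separated molecules at B3LYP-D3(BJ)/def2-TZVP//B3LYP-D3(BJ)/def2-SVP in the gas phase. As a shift, going from B3LYP-D3(BJ)/def2-SVP to B3LYP-D3(BJ)/def2-TZVP//B3LYP-D3(BJ)/def2-SVP, in electronic energy in the gas phase, raises the barrier, counted from the separated molecules, by 3.9 kcal/mol. Its companion is a reaction energy in electronic energy between the separate, relaxed molecules of the two sides at B3LYP-D3(BJ)/def2-TZVP//B3LYP-D3(BJ)/def2-SVP in the gas phase that comes to -37.0 kcal/mol.

Then the second hybrid, on the home basis set, with a barrier of 12.7 kcal/mol in electronic energy above the separated molecules at PBE0-D3(BJ)/def2-SVP//B3LYP-D3(BJ)/def2-SVP in the gas phase. Here going from B3LYP-D3(BJ)/def2-SVP to PBE0-D3(BJ)/def2-SVP//B3LYP-D3(BJ)/def2-SVP, in electronic energy in the gas phase, lowers the barrier, counted from the separated molecules, by 1.6 kcal/mol. For product against reactants this level returns a reaction energy in electronic energy between the separate, relaxed molecules of the two sides at PBE0-D3(BJ)/def2-SVP//B3LYP-D3(BJ)/def2-SVP in the gas phase that comes to -54.5 kcal/mol.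

The remaining level comes with the triple-zeta basis set, and the entry to copy is a barrier of 21.3 kcal/mol in electronic energy above the separated molecules at ωB97M-V/def2-TZVP//B3LYP-D3(BJ)/def2-SVP in the gas phase. Relative to home, going from B3LYP-D3(BJ)/def2-SVP to ωB97M-V/def2-TZVP//B3LYP-D3(BJ)/def2-SVP, in electronic energy in the gas phase, raises the barrier, counted from the separated molecules, by 7.0 kcal/mol. The matching entry for the two sides is a reaction energy in electronic energy between the separate, relaxed molecules of the two sides at ωB97M-V/def2-TZVP//B3LYP-D3(BJ)/def2-SVP in the gas phase that comes to -45.5 kcal/mol.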